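Start with the bonds to be made and broken, by atom label, in this drawing: `O=[S:7]1(=O)[CH2:4][CH:2]=[CH:10][C:8](c2cccnc2)=[CH:1][CH2:3]1>>O=[S:7]=O.c1cncc(/[C:8](=[CH:10]/[CH:2]=[CH2:4])[CH:1]=[CH2:3])c1`. The step drawn here, read from left to right, is a cheletropic loss of sulfur dioxide from a 2,7-dihydrothiepine 1,1-dioxide to a hexa-1,3,5-triene whose middle double bond is cis along the chain. Two bonds have to break, C4-S7 and C3-S7, and both belong to the sulfur. On the left stands one molecule, a ring of seven atoms, six of them carbon and one sulfur. S7 carries two doubly bonded oxygens, and C4 and C3, its partners in the ring, are methylene carbons with two hydrogens each. On the carbon side the ring runs from C4 through C2, C10, C8 and C1 to C3, with double bonds at C2-C10 and C8-C1. C8 carries a pyridine ring, attached through a carbon meta to the ring nitrogen. On the right stand two molecules. One is sulfur dioxide, S7 with its two oxygens. The other is an open chain of six carbons, in the order C4, C2, C10, C8, C1, C3. No pair of atoms that stood apart in the ring gets a bond on the product side. C4-C2 rises to a double bond, as does C1-C3, and C10-C8 rises to a double bond as well. C2-C10 drops to a single bond, and C8-C1 drops to a single bond. C8, the carbon with the pyridine ring, belongs to the middle double bond of the triene, C10-C8, and C3 and C4 are the two ends of the chain. The geometries, the harmonic frequencies and the energies all come from one level, B3LYP-D3(BJ)/def2-SVP in the gas phase; the class is one in which one molecule becomes two; for both reaction energies the reactant side's energy is taken off the product side's: a difference between the separate, relaxed molecules of the two sides; free energies are for ideal gases at 298.15 K, each species at 1 atm. This step has an electronic reaction energy of 13.5 kcal/mol; in free energy it stands at -4.4 kcal/mol: a correction of -17.9 kcal/mol. The entropy term alone comes to -15.0 kcal/mol: two molecules move and turn freely where one did, and what was vibration is now free motion; the rest of the correction, -2.9 kcal/mol, is zero-point energy and thermal enthalpy. Across all classes, over 8,144 computed steps in which one molecule becomes two (none larger than 24 non-hydrogen atoms), -15.1 kcal/mol is the median correction, and from -17.1 kcal/mol to -13.3 kcal/mol lie four in five; for a step whose class is not counted, that gives: electronic reaction energy less 15.1 kcal/mol, margin 2.0 kcal/mol. That margin comes from the steps counted, most of which lose a small molecule, and does not hold for every class: many steps that split a molecule take off about 18 kcal/mol. For the 137 steps counted in this class alone the correction has a median of -18.0 kcal/mol and spans -18.7 kcal/mol to -17.6 kcal/mol in four cases of five; this step's own correction lies inside that range. With the class known, take 18.0 kcal/mol off a further step's electronic reaction energy to get the one in free energy, with a margin of 0.7 kcal/mol (how far that range reaches from its median); the margins told here describe the correction's spread, not the reaction energy's accuracy. On this step the coarser rule gives -1.6 kcal/mol against -4.4 kcal/mol computed: 2.8 kcal/mol apart, outside the coarser rule's margin of 2.0 kcal/mol. By the class's rule the estimate is 13.5 kcal/mol less 18.0 kcal/mol, or -4.5 kcal/mol: a gap of 0.1 kcal/mol to the computed -4.4 kcal/mol, inside that rule's margin of 0.7 kcal/mol; of the two the class's rule lands nearer. This step's electronic reaction energy is better taken from ωB97M-V/def2-TZVP, which on the same geometries gives +21.4 kcal/mol. In free energy that makes +3.5 kcal/mol, which is uphill, not downhill.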